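`C[C:5](=[CH2:6])[C:2](c1ccccc1F)=[N+:9]=[N-:7]`

Which bonds have to be made and which broken among C2, C5, C6, N7 and N9? The reaction as drawn is `C[C:5](=[CH2:6])[C:2](c1ccccc1F)=[N+:9]=[N-:7]>>C[C:5]1=[C:2](c2ccccc2F)[N:9]=[N:7][CH2:6]1`. The step drawn here, read from left to right, is a 1,5-electrocyclisation of a vinyldiazo compound to a 3H-pyrazole.

What is the molecule on the left? It is an open chain, neutral overall, with a diazo group joined to a carbon-carbon double bond. C6 is a terminal methylene, double-bonded to C5, and C5 is singly bonded to the diazo carbon C2. Within the diazo group, N9 carries the formal positive charge and N7, the end atom, the formal negative charge.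

What is the molecule on the right? It is a five-membered ring made of C2, C5, C6, N7 and N9, and it has no formal charges.

Which bonds differ between the two? C6-N7 forms, and it closes the ring. No bond breaks outright. C6-C5 drops to a single bond and C5-C2 rises to a double bond. The carbon-nitrogen double bond of the diazo group is drawn single in the ring.

What sits at the reacting atoms? C6 carries two hydrogens on both sides. C5 carries a methyl group. C2 carries a phenyl ring with fluorine ortho to the point of attachment.

The two levels differ in how the energy is computed, not in the structures: the geometries are those of B3LYP-D3(BJ)/def2-SVP; the energies are electronic, in the gas phase; each reaction energy is taken between the reactant and the product, each at its lowest located minimum. This step's reaction energy is -13.1 kcal/mol at M06-2X/def2-TZVP and -16.8 kcal/mol at ωB97M-V/def2-TZVP, a shift of -3.7 kcal/mol. Over 97 counted steps of this class, the median shift is -3.8 kcal/mol and eight of ten fall between -4.5 kcal/mol and -3.5 kcal/mol; among those counted, this step lies inside that span. For a further step of this class, its reaction energy at M06-2X/def2-TZVP less 3.8 kcal/mol stands for the one at ωB97M-V/def2-TZVP; 0.7 kcal/mol is the margin, as far as that span reaches from the median; the margin tells how well the one level can stand in for the other in this class, not how accurate either is. This step by the rule: -13.1 kcal/mol less 3.8 kcal/mol comes to -16.9 kcal/mol, against -16.8 kcal/mol at ωB97M-V/def2-TZVP, a gap of 0.1 kcal/mol, inside the margin.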